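`[RhH:1]<-1(<-[P](C(C)C)(C(C)C)C(C)C)(<-[C-:2]#[O+])(<-[CH2:5]=[CH:3]1[C@@](/C=C/c1ccc2c(c1)[nH]c(o2)=O)(CCC=C(C)C)C)<-[C-]#[O+]`

Our organic partner is a terminal alkene, held side-on on Rh1 through C3 and C5, and C3 carries a quaternary carbon bearing a methyl group, a homoprenyl chain and a styryl arm that ends in a benzoxazolone. Let us put the step on the board: `[RhH:1]<-1(<-[P](C(C)C)(C(C)C)C(C)C)(<-[C-:2]#[O+])(<-[CH2:5]=[CH:3]1[C@@](/C=C/c1ccc2c(c1)[nH]c(o2)=O)(CCC=C(C)C)C)<-[C-]#[O+]>>[Rh:1](<-[C-]#[O+])(<-[C-:2]#[O+])([C@@H:3]([C@@](CCC=C(C)C)(C)/C=C/c1cc2[nH]c(oc2cc1)=O)[CH3:5])<-[P](C(C)C)(C(C)C)C(C)C`. What happens here is an insertion of an alkene into a rhodium-hydrogen bond that gives the branched alkyl. In the drawing C5-H1 forms while Rh1-H1 and Rh1-C5 break. Both geometries and energies stem from OrbMol v2 (a neural network potential). Around the metal we count a hydride, H1, alongside the alkene. The ligands of Rh1 at the start include triisopropylphosphine and two carbon monoxide ligands. The alkene starts turned across the bond from Rh1 to H1 and must line up on the way.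

A forecaster saw the drawing, the type of step and a note on the start, and no number. It took the start for a congested, saturated hydride whose carbonyls drew electron density off the metal, leaving the alkene weakly held and the hydride transfer electronically easy. It then charged the barrier with penalties: the alkene had to turn in that tight pocket, and as H1 moved to terminal C5 the metal had to slide onto internal C3, pressing the neopentyl-type centre against the isopropyl groups of the phosphine. It therefore placed the barrier above that of a simple unhindered alkene. The end it read as an unsaturated alkyl, perhaps with weak help from the new methyl group, in which the lost saturation and the strained metal-carbon bond outweighed the gain in bonds, leaving the step mildly uphill. It pictured the saddle as early to central, with H1 still near the metal and C5-H1 still long.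

Now the calculation takes the board. OrbMol v2 aims to copy ωB97M-V/def2-TZVPD, and a small network trained at this level on similar steps corrected the electronic energies. We start with the energies, the quantities the forecaster bet on first. The scale is gas-phase electronic energy, from the starting minimum. We locate a saddle point 14.6 kcal/mol above the start. The path began from a single initial conformer. On the barrier the forecaster gave 14.5 kcal/mol, which is 0.1 kcal/mol too low. Counted from the start, the final form is 5.8 kcal/mol lower. The guess for the end minus the start, 4.0 kcal/mol, came out 9.8 kcal/mol too high.

Next we read the geometry, atom by atom, and we follow H1 as it leaves the metal for C5. Rh1-H1 runs from 1.55 Å at the start to 1.61 Å at the transition state. The forecast of 1.65 Å for Rh1-H1 at the saddle point came out 0.04 Å too long. C5-H1 passes from 1.57 Å at the saddle point to 1.09 Å at the end. For C5-H1 at the transition state the guess came to 1.70 Å, 0.13 Å too long. Rh1-C5 reads 2.23 Å in the transition state, and Rh1-C3 is 2.14 Å at the saddle point. At the saddle point C3-C5 is 1.43 Å; it is 1.39 Å at the start and 1.53 Å at the end. We turn to the angles. At the transition state the angle C3-Rh1-H1 comes to 75°, and at the saddle point the angle Rh1-H1-C5 comes to 89°. We glance at the carbonyl too. At the start Rh1-C2 is 1.91 Å, at the saddle point 1.95 Å. We end with the terms of the calculation. Zero-point energy is missing from the electronic energies, and a hydrogen moves in this step. Forms with the ligands rearranged were not computed.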